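Read as drawn, the reaction `C=C[N:9]=[N+:1]=[N-:5].C/[CH:2]=[CH:6]\[N+](=O)[O-]>>C=C[N:9]1[N:1]=[N:5][C@@H:6]([N+](=O)[O-])[C@H:2]1C` joins an azide and a nitro-bearing alkene. The azide `C=C[N:9]=[N+:1]=[N-:5]` carries a vinyl group on N9, and the alkene `C/[CH:2]=[CH:6]\[N+](=O)[O-]` carries a methyl group on C2 and a nitro group on C6, with these two groups drawn cis across the double bond. The second member, `C[N:9]=[N+:1]=[N-:5].C/[CH:2]=[CH:6]\[N+](=O)[O-]>>C[N:9]1[N:1]=[N:5][C@H:6]([N+](=O)[O-])[C@@H:2]1C`, has the azide `C[N:9]=[N+:1]=[N-:5]`, with a methyl group on N9. The design of the comparison is simple: the alkene is the same in both members, and the group on N9 is the one difference. That group therefore sits directly on a reacting atom. Two bonds form, N9-C2 and N5-C6, and the C2-C6 and N9-N1 double bonds each drop to a single bond. A five-membered ring of three nitrogens and two carbons closes, and the vinyl group keeps its own double bond in the drawn product.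

What should such a change do? The forecaster reasoned that the nitroalkene would be a strongly electron-poor partner, and that the donor character of the azide would govern the reaction. It reasoned that a vinyl group would conjugate with the azide and draw electron density away from the reacting ends. The forecaster argued that the vinyl azide would also give up some of this delocalization as the ring formed. A methyl group would have no such conjugation to lose. The forecaster expected the methyl member to have the lower barrier, and it guessed a size for the gap as well.

Here the level is ωB97M-V/def2-TZVP//B3LYP-D3(BJ)/def2-SVP in the gas phase, energies are told in electronic energy and a barrier is measured from the separated molecules, save where something else is named. On the order of the two members, the blind forecast that the methyl member would have the lower barrier holds: the barrier in electronic energy above the separated molecules at ωB97M-V/def2-TZVP//B3LYP-D3(BJ)/def2-SVP in the gas phase for the methyl member, 16.8 kcal/mol, is lower than that for the vinyl member, 18.5 kcal/mol. The blind forecast of 2.5 kcal/mol for the gap by which the methyl member would lie below the other, both barriers taken in electronic energy above the separated molecules at ωB97M-V/def2-TZVP//B3LYP-D3(BJ)/def2-SVP in the gas phase, came out 0.8 kcal/mol too large, which counts as a hit. Set directly side by side, the barrier in electronic energy above the separated molecules at ωB97M-V/def2-TZVP//B3LYP-D3(BJ)/def2-SVP in the gas phase of the vinyl member lies 1.7 kcal/mol above that of the methyl member.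

What remains is to look at the saddle point of each member, and to be precise about what it shows. Charges are IAO charges and bond orders are Wiberg bond orders in the IAO basis, at B3LYP-D3(BJ)/def2-SVP. The varied group stands on N9. The bond to ask about next is N9-C2, and with it N5-C6 at the far end of the azide. For these two bonds and the four atoms that they join, the two members are about the same in the share of its change in bond order that N9-C2 has made, the share of its change in bond order that N5-C6 has made, the charge on N9, the charge on N5, the charge on C2 and the charge on C6, all at the transition state. As for the position of the saddle point on the path, the transition state is early in both members.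

Each step ends in its ring, `C=CN1N=N[C@@H]([N+](=O)[O-])[C@H]1C` for the vinyl member and `C[C@H]1[C@@H]([N+](=O)[O-])N=NN1C` for the methyl member, and here the reaction energy in electronic energy between the separate, relaxed molecules of the two sides at ωB97M-V/def2-TZVP//B3LYP-D3(BJ)/def2-SVP in the gas phase for the methyl member, -31.1 kcal/mol, and that for the vinyl member, -30.6 kcal/mol, are about the same. How far the effect hangs on the level can be read from one other pair of barriers: the barrier in electronic energy above the separated molecules at B3LYP-D3(BJ)/def2-SVP in the gas phase for the vinyl member, 12.8 kcal/mol, is higher than that for the methyl member, 11.6 kcal/mol.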